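The step is drawn as `COC(=O)[C:6]1=[C:2](c2ccc(Br)cc2)[C@H:5]2O[C@@H:4]1[CH:8]=[CH:1]2>>COC(=O)[c:6]1[c:2](-c2ccc(Br)cc2)[cH:5]o[cH:4]1.[CH:1]#[CH:8]`, and the groups at its reacting atoms can be read off directly: a methyl ester group sits on C6, a para-bromophenyl group sits on C2, and C4, C5, C8 and C1 each carry one hydrogen. The step drawn here, read from left to right, is a retro-Diels-Alder loss of an alkyne from a 7-oxanorbornadiene to a furan. The reactant is bicyclic. Its six-membered carbocycle runs through C4, C6, C2, C5, C1 and C8, and one oxygen atom bridges C4 and C5, the two bridgehead carbons and the two stereocentres as drawn. This oxygen closes two five-membered rings, one through C6 and C2 and the other through C8 and C1. Each bridgehead therefore bears the oxygen, a hydrogen and two alkene carbons. Of the two double bonds, C2-C6 carries both substituents, with the ester-bearing C6 joined to C4 and the aryl-bearing C2 joined to C5, while C8-C1 carries only hydrogens. Two bonds break, C5-C1 and C4-C8, and these are the single bonds that tie the hydrogen-bearing bridge to the bridgeheads. C8-C1 rises to a triple bond, and this two-carbon unit leaves as ethyne, `C#C`. In the remaining ring, C5-C2 and C6-C4 each rise to a double bond and C2-C6 drops to a single bond. Both carbon-oxygen bonds of the bridge stay in place. The new ring of `COC(=O)[c:6]1[cH:4]o[cH:5][c:2]1-c1ccc(Br)cc1` is the furan, in which C4 and C5 flank the oxygen with one hydrogen each, and the ester and the aryl group stand on the neighbouring ring carbons C6 and C2. Barriers from the reactant at its lowest located minimum, in electronic energy, in the gas phase, on geometries optimised at B3LYP-D3(BJ)/def2-SVP. At B3LYP-D3(BJ)/def2-SVP this step's barrier is 40.1 kcal/mol, at B3LYP-D3(BJ)/def2-TZVP 37.9 kcal/mol: a move by -2.2 kcal/mol. Eight of ten of the 193 steps of its class computed alike show a move between -2.4 kcal/mol and -1.2 kcal/mol, with a median of -1.6 kcal/mol: this step lies inside that span. What to allow for on a next step of this class computed alike: 0.8 kcal/mol around the barrier at B3LYP-D3(BJ)/def2-SVP with the class's median added, as in eight of ten or more of these steps. For this step the sum is 38.5 kcal/mol and the barrier at B3LYP-D3(BJ)/def2-TZVP 37.9 kcal/mol: 0.6 kcal/mol apart, within the allowance; without the median added the miss is 2.2 kcal/mol; this step is one of the 193 steps counted.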